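`C[N-:9][N+:7]#[C:8]C(F)(F)F.C[C:1](CO)=[CH2:5]`

Which bonds form and which are lost when the two molecules of this step become one?

A methyl group sits on N9 and a trifluoromethyl group on C8 of `C[N-:9][N+:7]#[C:8]C(F)(F)F`, an open chain whose reacting atoms run N9, N7, C8. As drawn, N9 carries a formal negative charge and N7 a formal positive charge, and N7 is joined to C8 by a triple bond. The other molecule, `C[C:1](CO)=[CH2:5]`, has a double bond between C1 and C5: C5 is a methylene end, and C1 bears a methyl group and a hydroxymethyl group. The product side holds one molecule, `C[N:9]1[N:7]=[C:8](C(F)(F)F)[C@@:1](C)(CO)[CH2:5]1`.

The step drawn here, read from left to right, is a 1,3-dipolar cycloaddition of a nitrile imine to an alkene.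

Two bonds form. C8-C1 joins the chain's carbon end to the substituted alkene carbon, and N9-C5 joins the chain's nitrogen end to the methylene end. Gone are one bond of the triple bond C8-N7, which is a double bond in the product, and one bond of the double bond C1-C5, which drops to a single bond. The product's ring has five members, in the order N9, N7, C8, C1, C5, and the product carries no formal charges. C1, a doubly bonded carbon on the reactant side, is a stereocentre on the product side, in the one configuration drawn.

Energies, geometries and harmonic frequencies alike come from B3LYP-D3(BJ)/def2-SVP, gas phase; the class is one in which two molecules become one; the two reaction energies told here are taken between the separate, relaxed molecules of the two sides, as the product side's energy less the reactant side's; free energies are for ideal gases at 298.15 K, each species at 1 atm. The correction of this step is +21.6 kcal/mol: its reaction energy is -73.0 kcal/mol in electronic energy and -51.4 kcal/mol in free energy. The entropy term alone comes to +18.0 kcal/mol: the product is one molecule where two moved and turned freely, and that motion is now vibration; the remaining +3.6 kcal/mol of the correction comes from zero-point energy and thermal enthalpy. Across all classes, over 22,021 computed steps in which two molecules become one (none larger than 28 non-hydrogen atoms), the correction has a median of +18.1 kcal/mol, and four in five lie between +16.1 kcal/mol and +19.7 kcal/mol; a step of an unknown class can go by this: add 18.1 kcal/mol to its electronic reaction energy, give or take 2.0 kcal/mol. That count is mostly of cycloadditions, though, and a whole class of any kind can lie outside its margin, often at about 15 kcal/mol. Counting this class alone, 324 steps give a median correction of +19.0 kcal/mol, four in five between +18.1 kcal/mol and +20.4 kcal/mol; this step lies over that range. Knowing the class sharpens the estimate: add 19.0 kcal/mol to the electronic reaction energy of a further step to reach the one in free energy, margin 1.4 kcal/mol, as far as that range reaches from the median; what the margin covers is the correction's spread, not the error of a reaction energy. The coarser rule, worked on this step, gives -54.9 kcal/mol where the calculation has -51.4 kcal/mol: 3.5 kcal/mol apart, outside the coarser rule's margin of 2.0 kcal/mol. The class's rule on this step: -73.0 kcal/mol plus 19.0 kcal/mol gives -54.0 kcal/mol, 2.6 kcal/mol from the computed -51.4 kcal/mol, outside the class's margin of 1.4 kcal/mol; on this step the class's rule is the closer of the two.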